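`FC(F)(F)/[CH:2]=[CH:5]/COC/[CH:7]=[CH:1]/[CH:3]=[CH:4]/F`

A fluorine sits on C4, and a trifluoromethyl group sits on C2. C4 ends a chain of four carbons, C4, C3, C1 and C7, in which C3 and C4 share one double bond and C1 and C7 share another. C2 shares a double bond with C5. C5 and C7 each carry a methylene group, and an ether oxygen joins these two methylene groups.

The reaction as drawn runs `FC(F)(F)/[CH:2]=[CH:5]/COC/[CH:7]=[CH:1]/[CH:3]=[CH:4]/F>>FC(F)(F)[C@@H:2]1[C@@H:4](F)[CH:3]=[CH:1][C@H:7]2COC[C@H:5]21`. As drawn, from left to right, this step is an intramolecular Diels-Alder reaction.

Two bonds form, C4-C2 and C7-C5. C3-C1 rises to a double bond, while C2-C5, C4-C3 and C1-C7 each drop to a single bond. The product carries a six-membered carbon ring fused to a five-membered ring that holds the ether oxygen.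

What would one expect from these structures? The forecaster reasoned that the trifluoromethyl group would draw electron density away and leave C2 the more electrophilic end of its alkene, but it probably mistook the end, since such a group usually makes the far carbon, C5, the more electrophilic one. It thought the fluorine on C4 would push electron density into that end of the diene, which is probably also mistaken, since the fluorine's pi donation enriches C3 and C7 rather than C4. The forecaster expected C4-C2 to form ahead of C7-C5 because the short tether would hold C7-C5 back. The forecaster argued that the tether should reduce the barrier and that the fluorine and the trifluoromethyl group should raise it. The forecaster expected an early transition state because forming two sigma bonds at the cost of two pi bonds should release much energy. It also expected one stage, with both bonds forming at a single saddle point and no intermediate.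

Now the path. What follows is electronic energy at B3LYP-D3(BJ)/def2-SVP in the gas phase, with each barrier counted from the minimum at the reactant end of the path, wherever nothing else is named. By bond order is meant the Wiberg bond order in the IAO basis.

The distances to watch are C4-C2 and C7-C5: at 25% of the stretch of the path in which the bonds change, the electronic energy at B3LYP-D3(BJ)/def2-SVP in the gas phase is 14.5 kcal/mol above the minimum at the reactant end of the path, with C4-C2 at 2.55 Å (bond order 0.12), C7-C5 at 2.44 Å (0.13).

Where does the transition state lie? 46% of the stretch of the path in which the bonds change lies before the transition state. The blind forecast that the transition state would be early holds: judged by how far the bond changes have come at the transition state, 34% on average (under 40% early, over 60% late), the transition state is early; the per cent of the stretch says where it lies on the way, which is another measure.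

How high is the barrier? The calculation puts the climb at a 22.9 kcal/mol barrier in electronic energy above the minimum at the reactant end of the path at ωB97M-V/def2-TZVP//B3LYP-D3(BJ)/def2-SVP in the gas phase, next to an 18.3 kcal/mol barrier in electronic energy above the minimum at the reactant end of the path at B3LYP-D3(BJ)/def2-SVP in the gas phase. The blind forecast of 24.0 kcal/mol for the barrier in electronic energy above the minimum at the reactant end of the path at B3LYP-D3(BJ)/def2-SVP in the gas phase was 5.7 kcal/mol too high.

On the sequence of the two new bonds, the blind forecast that C4-C2 would change before C7-C5 along the path has the numbers leaning against it: they put C7-C5 ahead, though not by enough on every measure for a firm call. The forecast that the path would run in one stage holds: the path runs in one stage.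

Past the saddle point, C4-C2 and C7-C5 are the distances to read again: at 76% of the stretch of the path in which the bonds change, the electronic energy at B3LYP-D3(BJ)/def2-SVP in the gas phase is 0.7 kcal/mol above the minimum at the reactant end of the path, with C4-C2 at 1.98 Å (bond order 0.74), C7-C5 at 1.82 Å (0.82).

At 76% of that stretch the path is not yet at its end: the energy there lies 39.7 kcal/mol above the minimum at the product end of the path. The whole step has a reaction energy of -39.0 kcal/mol in electronic energy between the minima at the two ends of the path at B3LYP-D3(BJ)/def2-SVP in the gas phase.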